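`O=C(C1CC1)[C@@H]1C[C@@H:2]2[CH:5]=[N:8][C@H:7]1[N:9]=[N:1]2`

Start with the bonds to be made and broken: C2-N1, N9-C7, C2-C5, N1-N9, C7-N8 and N8-C5. Which of them does what? You read that off the reaction as drawn: `O=C(C1CC1)[C@@H]1C[C@@H:2]2[CH:5]=[N:8][C@H:7]1[N:9]=[N:1]2>>O=C(C1CC1)[C@@H]1C[CH:2]=[CH:5][N:8]=[CH:7]1.[N:1]#[N:9]`. As drawn, from left to right, this step is a retro-Diels-Alder loss of dinitrogen from the bicyclic adduct of an azine and an alkene.

What do you have on the left? One molecule, a bicycle with two bridgehead carbons, C2 and C7, each bearing one hydrogen. Three bridges of two atoms each join them. One is the azo bridge: N1 doubly bonded to N9, with N1 on C2 and N9 on C7. The second is the imine bridge: C5 doubly bonded to N8, with C5 on C2 and N8 on C7. The third holds only carbon: a methylene group on C2, then a ring carbon on C7 that bears one hydrogen and a cyclopropyl ketone. Count round C2, C5, N8, C7, N9 and N1 and you have a six-membered ring.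

Now, what happens to the bonds? C2-N1 breaks. N9-C7 breaks as well. Both links of the azo bridge are then gone, and what remains of it is a separate molecule, `[N:1]#[N:9]`, in which N1-N9 rises to a triple bond. And the imine bridge? In the same step N8-C5 drops to a single bond, while C2-C5 and C7-N8 each rise to a double bond.

What is left for you on the right? It is `O=C(C1CC1)[C@H]1[CH:7]=[N:8][CH:5]=[CH:2]C1`, a single six-membered ring with one nitrogen, N8. The former bridgeheads C2 and C7 each still bear their hydrogen and are now doubly bonded carbons. Between them stand the methylene group and the carbon with the ketone, and no bond of the ketone or the cyclopropane ring is among the changes.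

Counted from the reactant at its lowest located minimum; in this class one molecule passes through the saddle point; all at B3LYP-D3(BJ)/def2-SVP, geometries and harmonic frequencies too, as an ideal gas at 298.15 K and 1 atm. From electronic to Gibbs free energy a barrier adds three changes: zero-point energy, thermal enthalpy, and entropy times minus the temperature. A correction of -2.3 kcal/mol leads from 7.9 kcal/mol in electronic energy to 5.6 kcal/mol in free energy. By itself the entropy term is -0.6 kcal/mol: on one molecule's way to the saddle point, translation and nearly all rotation stay as they were. Over 214 counted reactions of the class: a median of -2.2 kcal/mol, -2.4 kcal/mol to -1.9 kcal/mol for four in five; here it lies inside that range. A margin of 0.3 kcal/mol around the electronic barrier less 2.2 kcal/mol took in at least four in five of these reactions: keep it for a further reaction. Here: 7.9 kcal/mol less 2.2 kcal/mol leaves 5.7 kcal/mol, against 5.6 kcal/mol computed: 0.1 kcal/mol apart, inside the margin.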